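`O=[S:7]1(=O)[CH2:2][CH:9]=[CH:6][C@H:5]1Br`

Start with what hangs on the sulfur: S7 carries two oxygens as a sulfonyl group, with a methylene carbon, C2, on one side and, on the other, C5, which bears one bromine and one hydrogen, in this reaction: `O=[S:7]1(=O)[CH2:2][CH:9]=[CH:6][C@H:5]1Br>>O=[S:7]=O.Br/[CH:5]=[CH:6]\[CH:9]=[CH2:2]`. The step drawn here, read from left to right, is a cheletropic loss of sulfur dioxide from a 3-sulfolene to a diene.

The reactant `O=[S:7]1(=O)[CH2:2][CH:9]=[CH:6][C@H:5]1Br` is a five-membered ring made of S7, C2, C9, C6 and C5. Its one carbon-carbon double bond is C9-C6, on the side of the ring opposite the sulfur. C9 is joined to C2, and C6 is joined to C5. C9 and C6 each carry one hydrogen, and C2 carries two. C5 has four different neighbours, namely bromine, hydrogen, S7 and C6, so it is a stereocentre, the one stereocentre in the molecule. The two carbons on the sulfur are therefore different, and the ring has a brominated end and a plain end.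

Two ring bonds are at stake at the sulfur: C2-S7 breaks and C5-S7 breaks. S7 leaves the ring with both of its oxygens as `O=S=O`, and the bonds to those oxygens are absent from the list of changes. The four carbons stay joined as a chain, and no new bond between atoms forms. The change in the chain lies in the bond types: C2-C9 rises to a double bond, C6-C5 rises to a double bond, and C9-C6 drops to a single bond. The bond from C5 to bromine stays in place throughout.

What is new in the diene `[CH2:2]=[CH:9]/[CH:6]=[CH:5]\Br` is its pair of double bonds, with C2 as a terminal methylene and C5 as a vinyl carbon bearing bromine and hydrogen, the bromine drawn cis to C9 across C6-C5.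

Both barriers count from the reactant at its lowest located minimum, at B3LYP-D3(BJ)/def2-SVP, with geometries and harmonic frequencies of that level, as an ideal gas at 298.15 K and 1 atm; in this class one molecule passes through the saddle point. The Gibbs free energy of activation is the electronic barrier plus the changes in zero-point energy and thermal enthalpy, plus the entropy term, which is minus the temperature times the change in entropy. The barrier goes from 21.7 kcal/mol in electronic energy to 19.0 kcal/mol in free energy: by -2.7 kcal/mol. One molecule keeps its translation and nearly all its rotation: the entropy term alone comes to -1.0 kcal/mol. Over 488 counted reactions of the class: a median of -2.6 kcal/mol, -3.3 kcal/mol to -1.8 kcal/mol for four in five; here it lies inside that range. For a further reaction of the class: its electronic barrier less 2.6 kcal/mol, margin 0.8 kcal/mol: enough in at least four of five counted reactions. Here: 19.1 kcal/mol with the median correction, 19.0 kcal/mol by the calculation: 0.1 kcal/mol apart, inside the margin. On the same geometries the more reliable ωB97M-V/def2-TZVP gives this step an electronic barrier of 36.3 kcal/mol.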